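Student: When people quote the barrier of a step like this one, which number do they mean?

Tutor: Take the bonds in `C1[C@@H](CN(C(CCC(F)(F)F)=O)C1)c1cc(c[n:1]c1)Cl.[CH3:5][Br:9]>>C(C(F)(F)F)CC(N1CC[C@H](c2cc(Cl)c[n+:1](c2)[CH3:5])C1)=O.[Br-:9]`: N1-C5 forms and C5-Br9 breaks. C5 is the methyl carbon of the bromomethane, bonded to Br9 on the left of the arrow and to N1 on the right. In the product N1 bears a formal positive charge and Br9 is a bromide ion with a formal negative charge, while the chlorine, the amide and the trifluoromethyl group of the substrate are drawn unchanged. In kind, the step is a halide displacement at carbon by a pyridine-type nitrogen.

Between the two sides lies one saddle point, and several numbers can describe its height. Which kind of energy is meant? And from which zero is it counted? Let us fix one convention and then vary it.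

To begin with, counting starts at the separated molecules, in gas-phase electronic energy, save where noted. Both energies and geometries were computed with OrbMol v2 (a neural network potential). On that convention this step has a barrier of 28.9 kcal/mol, in electronic energy, above the separated molecules. The path started from one starting conformer.

Now change the kind of energy. The treatment of low modes after Grimme gives each vibration an entropy between that of a harmonic oscillator and that of a free rotor, the softer the vibration the closer to the rotor, while zero-point energy and enthalpy stay harmonic. With that treatment the step has a barrier of 41.6 kcal/mol, in free energy (298 K and 1 atm, low modes after Grimme), above the isolated molecules. Free energy in place of electronic energy raises the barrier from the separate molecules by 12.7 kcal/mol.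

Now the zero. Do we take the two molecules apart, or as the pair that they form? Back in electronic energy, the pair gives a barrier of 32.4 kcal/mol, in electronic energy, above the partners' complex. Counting from the complex of both partners instead of the isolated molecules puts 3.5 kcal/mol on the electronic barrier. In free energy, the pair gives a barrier of 34.1 kcal/mol, in free energy, above the complex of both partners. The potential mimics ωB97M-V with def2-TZVPD.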